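The reaction `C[N:7]([C:4](N)=O)/[CH:8]=[N:2]/O>>C/[N:7]=[CH:8]/[N:2](O)[C:4](N)=O` starts from a substituted urea in which N7 bears a methyl group, the carbonyl carbon C4 and the carbon C8. The bonds that change in this step: a carbon-nitrogen bond forms, a carbon-nitrogen bond breaks, a carbon-nitrogen single bond becomes a double bond and a carbon-nitrogen double bond becomes a single bond; the members of its class, steps that start from one molecule, drawn from two public data sets and recomputed here, share this pattern. The sorting looks at the changing bonds and at which of them share an atom, at nothing beyond in the molecule; the members hold up to 9 non-hydrogen atoms. C4 carries a doubly bonded oxygen and an amino group, which makes N7 one of the two urea nitrogens. C8 bears one hydrogen and is doubly bonded to N2, and N2 bears a hydroxyl group, which gives the reactant an oxime unit attached to N7 through C8. The atoms C4, N7, C8 and N2 lie in an open chain with C4 at one end and N2 at the other, and the reactant has no bond between these two ends. Reactant and product are isomers. The carbamoyl group passes from N7 to N2: C4-N2 forms, N7-C4 breaks, N7-C8 rises to a double bond and C8-N2 drops to a single bond. At the saddle point C4, N7, C8 and N2 make up a ring of four atoms. In the product N2 bears C4, its hydroxyl group and C8, while N7 is an imine nitrogen that bears the methyl group and a double bond to C8. The geometries come from B3LYP-D3(BJ)/def2-SVP; the barriers, electronic energies in the gas phase, count from the minimum at the reactant end of the path. This step's barrier reads 54.0 kcal/mol at M06-2X/def2-TZVP and 52.3 kcal/mol at ωB97M-V/def2-TZVP, a move by -1.7 kcal/mol. Eight of ten of the 83 steps of its class computed alike show a move between -2.7 kcal/mol and -1.2 kcal/mol, with a median of -1.7 kcal/mol: this step lies inside that span. An estimate for a next step of the class computed alike: its barrier at M06-2X/def2-TZVP and the class's median on top, 1.0 kcal/mol either way, for the barrier at ωB97M-V/def2-TZVP; eight of ten or more of the counted steps bear that out. With nothing added this step's barriers at M06-2X/def2-TZVP and at ωB97M-V/def2-TZVP lie 1.7 kcal/mol apart; adding the median gives 52.3 kcal/mol and leaves 0.0 kcal/mol: within the allowance. This step is itself among the 83 steps counted.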